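In `N#C[C:5]1=[C:3](C#N)[C@H:11]2[CH2:1][CH2:4][C@@H:9]1[CH:8]=[C:10]2Cl>>N#C[c:5]1[c:3](C#N)[cH:11][c:10](Cl)[cH:8][cH:9]1.[CH2:1]=[CH2:4]`, the reacting carbons C11 and C9 each carry one hydrogen, and their neighbours differ. Next to C11 stand C3, with a cyano group, and C10, with a chlorine atom; next to C9 stand C5, with a cyano group, and C8, with a hydrogen. C3 and C5 share a double bond, as do C8 and C10, and these four atoms close one ring with C11 and C9. A third link between C11 and C9 runs through the methylene carbons C1 and C4: C1 sits on C11, C4 sits on C9, and C1 and C4 are joined by a single bond. Two bonds break, C11-C1 and C9-C4, and the reactant comes apart into two molecules. One is ethene, made of C1 and C4, in which C4-C1 rises to a double bond. The other is a benzene ring, new in the drawing, in which C11 and C9 are each bonded to two ring carbons and one hydrogen.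

For this reaction's class there is a card (a summary in numbers, counted over reactions of one class), made from 34 reactions that we computed ourselves; as drawn, each is a retro-Diels-Alder loss of an alkene from a bicyclooctadiene to an arene; they all start from a bicyclooctadiene with cyano groups on both carbons of one double bond and a group on the other double bond. A barrier counts from the minimum at the reactant end of the path; all energies are electronic, at ωB97M-V/def2-TZVP//B3LYP-D3(BJ)/def2-SVP in the gas phase. On the card the middle eight tenths of the barriers run from 36.2 kcal/mol to 37.2 kcal/mol, around a median of 36.8 kcal/mol. The card checks itself: one member is left out and estimated by the median of the rest, and so each in turn; the mean miss is 0.4 kcal/mol, and for 100% of the members the estimate comes within two kcal/mol. The other members' median gives this reaction 36.9 kcal/mol. This reaction's calculated barrier is 36.8 kcal/mol. That lies inside the span of the card's middle eight tenths. The estimate missed by 0.1 kcal/mol, too high; that is smaller than the card's mean error of 0.4 kcal/mol. The card tells the two breaking bonds by their length: in each of its reactions the shorter one and the longer one; at the saddle point, eight of ten of the card's reactions show the shorter breaking bond (C11-C1 here) at 2.08 Å to 2.11 Å; estimate 2.10 Å, calculation 2.09 Å; eight of ten of the card's reactions show the longer breaking bond (C9-C4 here) at 2.12 Å to 2.16 Å; estimate 2.13 Å, calculation 2.14 Å.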